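`C[C@:7]1([N+](=O)[O-])[CH:6]=[CH:2][CH2:8]1`

I start at C7, the one position that varies. One group on C7 is a methyl in every member, and the other is what changes. Twelve groups are tried there: nitro, trimethoxysilyl, 2-fluorophenyl, 3,5-difluorophenyl, 4-bromophenyl, 4-nitrophenyl, pentafluoroethyl, 4-methoxyphenyl, 3-cyanophenyl, 4-pyridyl, 3-nitrophenyl and hydroxymethyl.

I write one member out: `C[C@:7]1([N+](=O)[O-])[CH:6]=[CH:2][CH2:8]1>>C/[C:7]([N+](=O)[O-])=[CH:6]/[CH:2]=[CH2:8]`. The reactant `C[C@:7]1([N+](=O)[O-])[CH:6]=[CH:2][CH2:8]1` is a four-membered ring of C7, C6, C2 and C8, with C6-C2 as its double bond. The product `[CH2:8]=[CH:2]/[CH:6]=[C:7](/C)[N+](=O)[O-]` is an open chain. C7-C8 breaks. C7-C6 rises to a double bond. C2-C8 rises to a double bond. C6-C2 drops to a single bond. All twelve members make this same change, a ring opening to a diene.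

Now the differences. Each group sits directly on C7, one end of C7-C8. I sort the groups by the atom that joins them to C7. In eight members that atom is a carbon of a six-membered ring. In pentafluoroethyl and hydroxymethyl it is a carbon with four single bonds. In nitro it is a nitrogen, and in trimethoxysilyl a silicon. The seven phenyl members differ in the ring's substituents and their positions. The 4-pyridyl member has a ring nitrogen opposite the attachment.

How high is the climb in each member? I need energies now. Energies are given in electronic energy at ωB97M-V/def2-TZVP//B3LYP-D3(BJ)/def2-SVP in the gas phase, unless something else is named, and a barrier is counted from the reactant at its lowest located minimum.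

I take the nitrogen and silicon members as a pair. In the calculation, the barrier in electronic energy above the reactant at its lowest located minimum at ωB97M-V/def2-TZVP//B3LYP-D3(BJ)/def2-SVP in the gas phase for the nitro member, 39.6 kcal/mol, is higher than that for the trimethoxysilyl member, 30.3 kcal/mol. Next come the two fluorinated phenyl members: the barrier in electronic energy above the reactant at its lowest located minimum at ωB97M-V/def2-TZVP//B3LYP-D3(BJ)/def2-SVP in the gas phase for the 2-fluorophenyl member, 38.0 kcal/mol, and that for the 3,5-difluorophenyl member, 37.3 kcal/mol, are about the same. Then I take two phenyl members with a group opposite the attachment: the barrier in electronic energy above the reactant at its lowest located minimum at ωB97M-V/def2-TZVP//B3LYP-D3(BJ)/def2-SVP in the gas phase for the 4-bromophenyl member, 37.6 kcal/mol, and that for the 4-nitrophenyl member, 36.8 kcal/mol, are about the same. I set a saturated carbon group beside a phenyl member: the barrier in electronic energy above the reactant at its lowest located minimum at ωB97M-V/def2-TZVP//B3LYP-D3(BJ)/def2-SVP in the gas phase for the pentafluoroethyl member, 39.1 kcal/mol, and that for the 4-methoxyphenyl member, 38.1 kcal/mol, are about the same. The cyano group and the ring nitrogen come next: the barrier in electronic energy above the reactant at its lowest located minimum at ωB97M-V/def2-TZVP//B3LYP-D3(BJ)/def2-SVP in the gas phase for the 3-cyanophenyl member, 37.4 kcal/mol, and that for the 4-pyridyl member, 36.8 kcal/mol, are about the same. My last pair is the remaining phenyl member and the other saturated carbon group: the barrier in electronic energy above the reactant at its lowest located minimum at ωB97M-V/def2-TZVP//B3LYP-D3(BJ)/def2-SVP in the gas phase for the 3-nitrophenyl member, 37.2 kcal/mol, and that for the hydroxymethyl member, 37.3 kcal/mol, are about the same. Over all twelve I note a range of 9.3 kcal/mol between the lowest and the highest value of the barrier in electronic energy above the reactant at its lowest located minimum at ωB97M-V/def2-TZVP//B3LYP-D3(BJ)/def2-SVP in the gas phase in the series.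

How far has C7-C8 come at the saddle point? Bond orders are Wiberg bond orders in the IAO basis, at B3LYP-D3(BJ)/def2-SVP. I compare the nitro and trimethoxysilyl members. C7-C8 stands at 50% of its change in bond order at the transition state of the nitro member, and C7-C8 stands at 46% of its change in bond order at the transition state of the trimethoxysilyl member. Across the series, the transition state is central in all twelve members.

Which other quantity moves from member to member along with the climb? I take the energy of the whole ring opening. In the calculation, in rising order of the reaction energy in electronic energy between the separate, relaxed molecules of the two sides at ωB97M-V/def2-TZVP//B3LYP-D3(BJ)/def2-SVP in the gas phase: the 4-methoxyphenyl member, -11.5 kcal/mol, and the 4-bromophenyl member, -11.0 kcal/mol, and the trimethoxysilyl member, -11.0 kcal/mol, and the 3-nitrophenyl member, -10.7 kcal/mol, and the 3-cyanophenyl member, -10.6 kcal/mol, and the 4-pyridyl member, -10.6 kcal/mol, and the 2-fluorophenyl member, -10.5 kcal/mol, and the 3,5-difluorophenyl member, -10.5 kcal/mol, and the 4-nitrophenyl member, -10.5 kcal/mol, about the same; the hydroxymethyl member, -7.8 kcal/mol; the pentafluoroethyl member, -6.4 kcal/mol, and the nitro member, -5.5 kcal/mol, about the same. Does the reaction energy go along with the barrier here?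

Among the twelve members, in every pair that differs in both, the lower barrier in electronic energy above the reactant at its lowest located minimum at ωB97M-V/def2-TZVP//B3LYP-D3(BJ)/def2-SVP in the gas phase goes with the lower reaction energy between the separate, relaxed molecules of the two sides; in twelve further pairs the barrier differs though the reaction energy does not.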